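Here is the drawing, class, and we begin with its bonds: `c1c(C(=O)c2c(C)c(cc3cccn23)[C:2](=O)/[CH:6]=[CH:9]/c2c(cccc2)OC)cccc1.OCC[S-:4]>>[S:4](CCO)[C@@H:9](c1ccccc1OC)/[CH:6]=[C:2](\c1cc2n(c(c1C)C(=O)c1ccccc1)ccc2)[O-]`. What has to be made? C9-S4 forms, joining the sulfur of the hydroxyethanethiolate to the carbon C9. What has to be broken? No bond in the drawing comes apart outright: C9 and C6 remain bonded, as do C6 and C2. What changes between them, then? C9-C6 turns into a single bond, and C6-C2 rises to a double bond, while the double bond from C2 to oxygen drops to a single bond. This is a conjugate addition of a thiolate to an unsaturated carbonyl compound.

Now look at the groups around the reacting atoms. C9 bears one hydrogen and a benzene ring, and that ring has a methoxy group on the carbon next to the point of attachment. C6 bears one hydrogen. C2 bears the carbonyl oxygen and a fused ring system. That system is a six-membered ring fused to a five-membered ring, with nitrogen at the fusion, and the six-membered ring carries a methyl group and a benzoyl group. S4 is joined to a two-carbon chain ending in a hydroxyl group. Where is the negative charge as drawn? In the reactants it stands on S4, and in the product it stands on the oxygen attached to C2. The source of both energies and geometries is OrbMol v2, which is a neural network potential. The potential was built to copy ωB97M-V with def2-TZVPD. A small network taught on like steps at the potential's target DFT level corrected both geometries and energies.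

So you have some open questions, and we take them in turn. For the bonds and charges, GFN2-xTB provided the Wiberg bond orders and the charges. How long is the new bond at the saddle point? The calculation finds C9-S4 at 2.44 Å at the saddle point, beside C9-S4 measuring 1.93 Å at the path's end. And how far have the bonds changed in that same picture? The optimised structure shows a C9-S4 bond order of 0.34 in the transition state, a C9-C6 bond order of 1.46 and a C6-C2 bond order of 1.24. Which partner gives up electrons there? In the calculation, the hydroxyethanethiolate has given up electron density at the saddle point, and the substrate has taken up electron density at the transition state.

Now we turn to energies: barriers are counted from the complex of both partners, as gas-phase electronic energy. How high is the climb? The calculation finds a barrier that comes to 4.8 kcal/mol. And where does the step come out? The product side shows a reaction energy of 1.3 kcal/mol between the two end minima. The start is one located arrangement of the partners, in one conformer, which need not be the lowest. The drawing leaves out a hydrogen bond from a hydroxyl hydrogen to S4, present at all three points. The saddle point lies below the separated partners.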